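Let us start with what is drawn on the board. The reactant is `c1ccc([C:5]2=[CH:8][CH:7]=[CH:2]C[CH2:1]2)cc1`, a six-membered ring carrying a phenyl group on C5. Next to C5 on one side sits C1, a saturated ring carbon that bears H1. On the other side C5 is doubly bonded to C8, then comes C7, and C7 is doubly bonded to C2. The one ring atom without a label is a saturated carbon that joins C2 to C1. In the product, `c1ccc([C:5]2=[CH:1]C[CH2:2][CH:7]=[CH:8]2)cc1`, the former H1 stands on C2.

So the bookkeeping is short. H1-C1 breaks and H1-C2 forms. C1-C5 rises to a double bond, and C5-C8 drops to a single bond. C8-C7 rises to a double bond, and C7-C2 drops to a single bond. The phenyl group stays on C5 throughout.

What would one say from the structures alone? The forecaster reasoned that the five carbons from C1 to C2 are tied into the ring, so that the two ends of the shift should already lie close. It reasoned that the loss of one bond to H1 and the making of the other are coupled through one delocalised array, so neither should run ahead. The forecaster pictured the hydrogen roughly midway between its two carbons at the saddle point. It thought that the phenyl group stays conjugated with the diene on both sides, so the step should be close to thermoneutral and the transition state should sit in the middle of the path. The forecaster expected one transition state and no intermediate. On the height, the forecaster argued that stretching a bond from carbon to hydrogen is costly and that delocalisation would pay back only part of it.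

Now we walk along the path, and we need two conventions. For the energies, energies are given in electronic energy at B3LYP-D3(BJ)/def2-SVP in the gas phase, unless something else is named, and a barrier is counted from the minimum at the reactant end of the path. For the bonds, by bond order is meant the Wiberg bond order in the IAO basis.

We look at H1 and its two carbons near the reactant end: at 7% of the stretch of the path in which the bonds change the electronic energy at B3LYP-D3(BJ)/def2-SVP in the gas phase is 21.4 kcal/mol above the minimum at the reactant end of the path, with H1-C2 at 2.00 Å (bond order 0.05), H1-C1 at 1.13 Å (0.86).

Next we ask where H1 stands at the top of the profile. There, at 50% of that stretch the energy is 44.5 kcal/mol, with H1-C2 at 1.51 Å (bond order 0.44), H1-C1 at 1.53 Å (0.43). As for the location of the saddle point, the transition state comes at 50% of the stretch of the path in which the bonds change. The blind forecast that the transition state would be central holds: judged by how far the bond changes have come, the transition state is central.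

What about the two bonds to H1 over the whole stretch? The calculation finds that H1-C1 reaches half of its change at 48% of the stretch of the path in which the bonds change, and that H1-C2 reaches half of its change at 52% of that stretch. On the sequence: the blind forecast that the two bonds would change together along the path holds: along the path H1-C1 and H1-C2 change together.

Regarding the profile as a whole, the forecast that the path would run in one stage holds: the path runs in one stage.

That leaves the height of the climb. The path itself shows a barrier of 44.5 kcal/mol in electronic energy above the minimum at the reactant end of the path at B3LYP-D3(BJ)/def2-SVP in the gas phase. On the same geometries the second functional yields a barrier of 45.1 kcal/mol in electronic energy above the minimum at the reactant end of the path at ωB97M-V/def2-TZVP//B3LYP-D3(BJ)/def2-SVP in the gas phase. The blind forecast of 36.0 kcal/mol for the barrier in electronic energy above the minimum at the reactant end of the path at B3LYP-D3(BJ)/def2-SVP in the gas phase was 8.5 kcal/mol too low.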